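How high is the barrier for this step? Turn first to the drawing. `[RhH2+:3]<-1<-2(<-[CH2:6]=[CH:4]2C[C@@H](C[C@@H]2[C@]3(C)[C@H](C(C)(CCC3)C)CC=C2C)OS(=O)(=O)O)(<-[P:2](C)(C)c2c(cccc2)[P:1]1(C)C)<-[OH]C>>[RhH+:3]<-1(<-[P:2](c2c([P:1]1(C)C)cccc2)(C)C)([C@H:4](C[C@H](OS(=O)(O)=O)C[C@@H]1[C@]2(CCCC([C@@H]2CC=C1C)(C)C)C)[CH3:6])<-[OH]C`

What happens here is a hydride shift from a cationic rhodium dihydride to the end carbon of a bound alkene. An arrow shows a ligand atom that lends electrons to the metal, and arrows from neighbouring carbons stand together for one side-on hold. What sits on the metal? The ligands on Rh3 at the start include bis(dimethylphosphino)benzene and methanol. Rh3 also holds H3 and a second hydrogen, and the alkene carbons C4 and C6 sit on it side-on. C4 carries a long chain with a sulfate group and two fused six-membered rings. At the start the alkene is already lined up with the bond from Rh3 to H3. The complex is a singly charged cation, computed without a counterion. The neural network potential OrbMol v2 supplied energies and geometries.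

A forecast came first; it saw the drawing, the type of step and a note on the start, and no number. The forecaster reasoned that H3 would go to the unsubstituted end, C6, while Rh3 kept C4, and that an electrophilic cationic centre with its hydride already aligned to the alkene usually inserts easily. The compact, strongly donating diphosphine seemed to keep the metal rich enough to release the hydride, with little crowding from its methyl groups, and methanol looked weak enough to adapt as the geometry changed. Two things counted against this: placing the metal on substituted C4 brought strain near the branched chain, and the alkene had to loosen its hold before the new alkyl was stabilised. Hydrogen bonds from the acidic sulfate tail were judged to persist throughout and largely cancel. The forecaster therefore settled on a low barrier and an early to intermediate saddle point, with the hydride leaning toward C6 yet still firmly held, as hydrogen transfers keep much metal contact at the crossing.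

What did the calculation find? OrbMol v2 aims to copy ωB97M-V/def2-TZVPD, and a small network trained at this level on similar steps corrected the electronic energies. Zero-point energy is missing from the electronic energies, while a hydrogen moves in this step. The measure is gas-phase electronic energy, from the starting minimum. The step needs a climb of 4.9 kcal/mol to the saddle point. The path started from a single starting conformer. For the barrier the guess was 6.0 kcal/mol, 1.1 kcal/mol too high. End minus start is 0.4 kcal/mol, too little to call one the lower. Forms with the ligands rearranged were not computed.

And the geometry? C6-H3 forms while Rh3-H3 and Rh3-C6 turn into an agostic contact. Rh3-H3 is 1.63 Å at the saddle point, against 1.58 Å in the reactant form and 1.84 Å in the product form. For Rh3-H3 in the transition structure the guess was 1.66 Å, 0.03 Å too long. At the transition state Rh3-C6 comes to 2.26 Å; it is 2.29 Å in the reactant form and 2.32 Å in the product form. C4-C6 passes from 1.37 Å in the reactant form to 1.42 Å at the transition state and to 1.49 Å in the product form. At the saddle point the angle Rh3-H3-C6 comes to about 90°; it is 70° in the reactant form and 98° in the product form. Rh3-C4 is 2.16 Å at the saddle and 2.07 Å in the product form. Rh3-P2 reads 2.31 Å in the transition structure, against 2.36 Å in the reactant form and 2.23 Å in the product form. Rh3-P1 is 2.25 Å in the reactant form, 2.30 Å at the transition state and 2.35 Å in the product form. In the product form C6-H3 measures 1.20 Å. The saddle-point length of C6-H3 is left out, as the method fixes it less well. At the end H3 and C6 are held by Rh3 in an agostic contact that is not drawn.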